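`CO[C:5](C)=[C:1]=O.Fc1ccc([CH:2]=[O:4])cc1`

Bonds to make: C5-C2 and C1-O4, in `CO[C:5](C)=[C:1]=O.Fc1ccc([CH:2]=[O:4])cc1>>CO[C@:5]1(C)[C:1](=O)[O:4][C@H:2]1c1ccc(F)cc1`. As drawn, from left to right, this step is a [2+2] cycloaddition of a ketene with a carbonyl compound to a beta-lactone.

Left side, the ketene `CO[C:5](C)=[C:1]=O`: C1 is the central carbon of the two cumulated double bonds, joined to C5 on one side and to an unlabelled oxygen on the other. C5 carries a methoxy group and a methyl group, and has no hydrogen. Its partner `[O:4]=[CH:2]c1ccc(F)cc1` is para-fluorobenzaldehyde: C2 is the aldehyde carbon, with one hydrogen and the benzene ring on it, the fluorine stands para to C2, and O4 is the carbonyl oxygen.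

Right side, `CO[C@:5]1(C)[C:1](=O)[O:4][C@H:2]1c1ccc(F)cc1` is a single molecule holding every atom of the two starting molecules, and it has a four-membered ring of three carbons and one oxygen. Note for later: C5-C2 is the new carbon-carbon bond, and C1-O4 is the new carbon-oxygen bond. Two bonds form, and neither partner sheds an atom. What goes is double-bond character: C5-C1 drops to a single bond, and C2-O4 drops to a single bond.

Now the substitution in the product. C5 has four neighbours: the methoxy oxygen, the methyl carbon, C1 and C2. C2 has O4, C5, its hydrogen and the fluorinated ring. C1 is now the lactone carbonyl carbon, bonded to C5, O4 and its unlabelled oxygen. C5 and C2 are both stereocentres as drawn, and the product is drawn as one specific stereoisomer.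

Only the level of the energy changes: the geometries are those of B3LYP-D3(BJ)/def2-SVP; the comparison is of electronic energies in the gas phase; by reaction energy is meant the difference between the separate, relaxed molecules of the two sides. From M06-2X/def2-TZVP to ωB97M-V/def2-TZVP this step's reaction energy goes from -38.6 kcal/mol to -40.9 kcal/mol, a shift of -2.3 kcal/mol. Within the class, over 383 counted steps, the median shift is -1.7 kcal/mol and eight of ten fall between -2.2 kcal/mol and -1.2 kcal/mol; this step, one of those counted, lies under that span. Given a further step of the class, take 1.7 kcal/mol off the value at M06-2X/def2-TZVP, and the result estimates its reaction energy at ωB97M-V/def2-TZVP, give or take 0.5 kcal/mol (how far the span above reaches from its median); it is the shift's spread that the margin measures: how near either level comes to the true value is another matter. Applied to this step, the rule turns -38.6 kcal/mol into -40.3 kcal/mol (less 1.7 kcal/mol); the value computed at ωB97M-V/def2-TZVP is -40.9 kcal/mol, a gap of 0.6 kcal/mol, outside the margin.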